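Both sides of this step carry the same benzylic carbon, with its phenyl ring and its enol ring joined at a spiro centre to an ether ring, and we begin there. We put the whole step on the board: `[RhH:3]<-1(<-[CH:5]([C@@H](C2=C(O)OC3(CCOCC3)CC2=O)c2ccccc2)=[CH2:2]1)(<-[P](C(C)C)(C(C)C)C(C)C)(<-[C-:1]#[O+])<-[C-]#[O+]>>[Rh:3](<-[P](C(C)C)(C(C)C)C(C)C)(<-[C-]#[O+])(<-[C-:1]#[O+])[C@H:5]([CH3:2])[C@H](c1ccccc1)C1C(CC2(CCOCC2)OC=1O)=O` Arrows mark ligand atoms that lend electrons to the metal, and neighbouring carbons with arrows are held side-on as one unit. As drawn, the step is an insertion of an alkene into a rhodium-hydrogen bond that gives the branched alkyl. In the drawing C2-H3 forms while Rh3-H3 and Rh3-C2 break. Behind geometries and energies stands OrbMol v2, a neural network potential. In the starting complex Rh3 carries triisopropylphosphine and two carbon monoxide ligands. Hydride H3 and the side-on alkene C5-C2 complete the set around Rh3. One arrangement of the ligands was computed. At the start the alkene lies across the line from Rh3 to H3, so its turn is part of the climb.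

The forecaster saw the structures, the kind of step and a remark on the starting form, and no number. It pictured a crowded metal whose alkene had first to turn at some cost, after which the hydride shifted to terminal C2 while C5 stayed on the metal. It regarded hydride migration to a bound alkene as intrinsically easy, but it judged that the turn lifted the barrier, along with the large group pressed toward the isopropyl arms of the phosphine once the metal sat on the internal carbon. It then weighed the product, a secondary alkyl that gained a carbon-hydrogen bond and a metal-carbon bond at the cost of the alkene's pi bond and a metal-hydrogen bond. Relief from crowding helped, but the hindered metal-alkyl bond was weak and the metal unsaturated, with an agostic contact or a nearby oxygen or arene offering only partial compensation, and it settled on a result level to slightly uphill. It placed the saddle early to central and hydride-like, with the metal-hydrogen bond only slightly stretched and the new carbon-hydrogen contact still long.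

Now we turn to the calculation. OrbMol v2 was fitted to ωB97M-V/def2-TZVPD, and a small network taught at this level on similar steps corrected its electronic energies. Zero-point energy is missing from the electronic energies, and a hydrogen moves in this step. Gas-phase electronic energy is meant, measured from the first minimum. The computation yields a 12.9 kcal/mol barrier. The barrier rests on a single starting conformer. The forecast of 14.0 kcal/mol for the barrier turned out 1.1 kcal/mol too high. The end lies 7.0 kcal/mol below the start. For the end minus the start the forecast came to 3.0 kcal/mol, 10.0 kcal/mol too high.

We follow the travelling hydrogen next, from the carbon it reaches to the metal it leaves. C2-H3 is 1.63 Å at the saddle point and 1.09 Å in the second minimum. The forecast of 1.72 Å for C2-H3 at the transition state came out 0.09 Å too long. Rh3-H3 is 1.56 Å in the first minimum and 1.61 Å in the transition structure. For Rh3-H3 at the transition state the forecast was 1.65 Å, 0.04 Å too long. Then we look at the alkene carbons and the metal that holds them. C5-C2 comes to 1.43 Å at the saddle point, against 1.39 Å in the first minimum and 1.53 Å in the second minimum. At the transition state Rh3-C2 measures 2.25 Å, and Rh3-C5 is 2.14 Å at the saddle. The angle Rh3-H3-C2 measures 88° in the transition structure. Last on the board we check a carbonyl ligand that stays in place. Rh3-C1 is 1.93 Å in the first minimum and 1.96 Å at the transition state.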